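Take nothing on trust: what exactly is each labelled atom in the first reaction, `C[C:1](=O)[NH:7][C:5](C)(C)[O:3]O>>C[C:5](C)=[NH:7].C[C:1](=O)[O:3]O`? Check them one by one against the reactant. C1 is the carbonyl carbon of an acetyl group, with a methyl group and a doubly bonded oxygen beside it. N7 is the amide nitrogen; it bears a hydrogen and stands between C1 and C5. C5 is a carbon with four neighbours and no hydrogen: N7, O3 and two methyl groups. O3 is the inner oxygen of a hydroperoxide group, tied to C5 on one side and on the other to an unlabelled oxygen that carries a hydrogen.

The products say what must happen to these four atoms. C1-O3 forms. N7-C1 breaks. C5-O3 breaks. C5-N7 rises to a double bond. At the end stand an imine, in which C5 keeps its two methyl groups and N7 keeps its hydrogen, and a peroxy acid, in which O3 is bonded to C1. The oxygen-oxygen bond and the carbonyl group of the acetyl unit come through unchanged. At the transition state the reacting atoms form a ring of four atoms: C1, O3, C5 and N7. A sceptic looks for bonds to hydrogen on the list of changes and finds none here: the methyl hydrogens stay on their carbons, the hydrogen on N7 stays there, and the hydroperoxide hydrogen travels with its oxygen.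

And what is each labelled atom in the second reaction, `C1N[C@@:13]1([CH:4]=[O:8])[CH2:12][OH:2]>>C1N/[C:13]1=[CH:4]\[OH:8].[O:2]=[CH2:12]`? The reactant is an aziridine, a ring of three atoms: one nitrogen and two carbons. C13 is the ring carbon that bears no hydrogen; it carries a formyl group and a hydroxymethyl group. C4 and O8 are the carbon and the oxygen of the formyl group. C12 is the methylene carbon of the hydroxymethyl group, O2 is its oxygen, and H2 is the hydrogen on O2. The ring nitrogen and the other ring carbon carry no label and keep their bonds.

Now the changes, bond by bond. C12-C13 breaks. O2-H2 breaks. O8-H2 forms. O2-C12 rises to a double bond, which makes formaldehyde out of that arm. C13-C4 rises to a double bond. C4-O8 drops to a single bond. The other product is an enol: the aziridine ring is still there, C13 is joined to C4 by a double bond, and O8 now holds the former H2 as a hydroxyl group. At the transition state the reacting atoms form a ring of six atoms: O8, H2, O2, C12, C13 and C4.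

Hold the two drawings next to each other and test what they share. Each reactant holds a carbon with four neighbours and no hydrogen, and a bond from that carbon breaks. Each product side holds a double bond to carbon that was absent at the start. The differences are many. In the first reaction an oxygen changes its carbon partner; in the second reaction a hydrogen passes from one oxygen to another. The peroxide and the amide have no counterpart in the aziridine, and the three-membered ring has none in the amide.

With the amide and the aziridine side by side, one or more of the bonds that form or break in the second reaction end at a hydrogen atom, in the first reaction none does; both start from one molecule and end as more than one; the two are paired because their electronic barriers lie within 5.0 kcal/mol, their heavy atoms within three, they share no molecule and are not of one class.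

Back at the reactants, each carbonyl group can be traced to its end: the acetyl one is still there in the peroxy acid, and the formyl one has given way to the carbon-oxygen single bond of the enol.

The level is ωB97M-V/def2-TZVP on geometries from B3LYP-D3(BJ)/def2-SVP in the gas phase throughout; each barrier is counted from the minimum at the reactant end of the path. A frequency calculation at B3LYP-D3(BJ)/def2-SVP gives the zero-point and thermal terms; the temperature is 298.15 K.

For the first reaction, in kcal/mol: 50.5 in electronic energy, 48.7 with zero-point energy, 48.2 as an enthalpy, 49.8 as a free energy (harmonic, 1 atm), 49.3 as a free energy (low modes after Grimme, 1 M).

From electronic energy to free energy, the second reaction's barrier in kcal/mol reads 53.4 (electronic energy), 49.1 (zero-point energy added), 49.0 (enthalpy), 49.2 (free energy, harmonic, 1 atm), 49.2 (free energy, low modes after Grimme, 1 M).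

A move of the standard state from 1 atm to 1 M changes neither free-energy barrier: one species goes in and one saddle point comes out in each reaction. What is left of the last step once the standard state is set aside, -0.5 in the first reaction and 0.0 kcal/mol in the second, is the low modes' treatment after Grimme.

The second reaction's barrier is the higher by 2.9 kcal/mol in electronic energy; in free energy (low modes after Grimme, 1 M) no more than 1.0 kcal/mol lies between the two. Zero-point energy gives +2.5, the step to enthalpy -0.4, the step to free energy +1.4 and the last step -0.5 kcal/mol to the first reaction's barrier less the second's: in sum +3.0 kcal/mol, from -2.9 kcal/mol in electronic energy to +0.1 kcal/mol in free energy (low modes after Grimme, 1 M); a plus raises the first reaction's barrier against the second's. The largest of the four parts is that of zero-point energy; among pairs of this kind (a hydrogen at the changing bonds in one reaction alone; both from one molecule to more than one) chosen as this one is, computed alike, in which one step leads at all, it is that step in 81 of every 100. Zero-point energy shifts the second reaction's barrier by -4.3 and the first reaction's by -1.8 kcal/mol; the lower of the two steps is the second reaction's.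

O2-H2 breaks in the hydroxymethyl group on C13, the group whose C12 and O2 end up in formaldehyde.

As drawn, the first reaction starts with eleven bonds to hydrogen, the second with seven. The first reaction has eleven modes above 2,500 cm-1 in the reactant and eleven at the saddle point; the second has seven and six; in both the first count equals the number of bonds to hydrogen atoms; O2-H2, the one bond to hydrogen that breaks in the second reaction, stands beside one such mode that is missing at its saddle point; the first reaction has no bond to hydrogen that breaks and keeps every such mode. The modes above 2,500 cm-1 move the first reaction's barrier by -1.1 and the second's by -5.2 kcal/mol: the second reaction's part is the lower; all other modes together move the first's by -0.7 and the second's by +0.9 kcal/mol. In this pair, as in 82 of 100 of its kind, the lower zero-point step is that of the reaction with a hydrogen among the atoms whose bonds form or break; here every pair of the kind is counted, whichever step leads, and only the two zero-point steps are compared. Stretches of bonds to hydrogen make up the modes above 2,500 cm-1; the second reaction's saddle point has one such stretch fewer than the reactant, that of the bond to hydrogen that breaks, and that stretch's zero-point energy comes off the barrier; all other modes together close again 1.6 kcal/mol of the gap of 4.1 kcal/mol that the modes above 2,500 cm-1 put between the two zero-point steps.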